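The forecaster could see the structures, the bonds that change, the level and the medium. It could see no number of the calculation. I start where it started, with the reaction as drawn: `C[C:2](C)([NH2:9])[C@:7](C)(N)[CH:6]=O>>C[C:2](C)=[C:7](C)N.O=[CH:6][NH2:9]`.

I read the atoms. C2 carries two methyl groups and the amino nitrogen N9. C7 carries a methyl group, a second amino group and the formyl carbon C6. C2 and C7 are bonded to each other. So N9 and C6 are three bonds apart in the reactant.

Now the changes. N9-C6 forms. C7-C6 breaks. C2-N9 breaks. C7-C2 rises to a double bond. That makes one bond formed and two broken. The amino group on C7 stays in place. The formyl carbon leaves with N9 as one product, and the other product keeps C2 and C7 joined by the double bond. The reacting atoms C2, C7, C6 and N9 form a ring of four atoms at the transition state.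

I take the forecaster's reasoning in order. The forecaster reasoned that this four-atom ring would carry an orbital problem. It reasoned that the orbitals could not all overlap in phase at once. It argued that comfortable products would leave that problem unrepaired. The forecaster judged the barrier from that problem and committed to a figure.

The bonds came next in its reasoning. The forecaster expected C2-N9 to be stretched at the transition state. It expected C7-C6 to stretch somewhat further, because that bond would have to give way before N9 could bond well to C6.

Then the look of the transition state. The forecaster reasoned that the bond from N9 to C6 would be a strong one. It thought that this bond would form in concert with both cleavages. It concluded that the transition state should be central.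

I turn to the calculation now, and I take the height of the barrier. What follows is electronic energy at B3LYP-D3(BJ)/def2-SVP in the gas phase wherever nothing else is named, with each barrier counted from the minimum at the reactant end of the path. I look at the two other methods on the same geometries. One of them gives a 54.4 kcal/mol barrier in electronic energy above the minimum at the reactant end of the path at M06-2X/def2-TZVP//B3LYP-D3(BJ)/def2-SVP in the gas phase. The other gives a 53.6 kcal/mol barrier in electronic energy above the minimum at the reactant end of the path at ωB97M-V/def2-TZVP//B3LYP-D3(BJ)/def2-SVP in the gas phase. My reference figure is a 48.5 kcal/mol barrier in electronic energy above the minimum at the reactant end of the path at B3LYP-D3(BJ)/def2-SVP in the gas phase. The blind forecast of 48.0 kcal/mol for the barrier in electronic energy above the minimum at the reactant end of the path at B3LYP-D3(BJ)/def2-SVP in the gas phase came out 0.5 kcal/mol too low, which counts as a hit.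

The far side of the path comes next, with a reaction energy of -6.6 kcal/mol in electronic energy between the minima at the two ends of the path at B3LYP-D3(BJ)/def2-SVP in the gas phase.

I move on to the geometry. I begin with the nitrogen that leaves C2, at C2-N9 at 1.47 Å at the reactant end of the path. The saddle point has C2-N9 at 2.10 Å at the transition state. The forecast of 2.05 Å for C2-N9 came out 0.05 Å too short, which counts as a hit.

Now the carbon-carbon cleavage, starting from C7-C6 at 1.53 Å at the reactant end of the path. The saddle point has C7-C6 at 1.77 Å at the transition state. The forecast of 2.12 Å for C7-C6 came out 0.35 Å too long.

The forming bond is left. It stands at N9-C6 at 1.52 Å, and its end point is N9-C6 at 1.36 Å at the product end of the path.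

I want the motion over the top as well. The saddle point has a single imaginary frequency of 477i cm-1. I split that motion by bond. C2-N9 makes up 58% of the stretching of the three forming and breaking bonds in the imaginary mode. C7-C6 makes up 38% of the stretching of the three forming and breaking bonds in the imaginary mode. N9-C6 makes up 4% of the stretching of the three forming and breaking bonds in the imaginary mode.

Next I need the electronic side of the same structure. The bond orders are of Wiberg's kind, in the IAO basis and the charges are IAO charges. The saddle point carries a bond order of 0.86 for N9-C6 at the transition state, a bond order of 0.62 for C7-C6 and a bond order of 0.34 for C2-N9. The new double bond has a bond order of 1.14 for C7-C2.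

I check two atoms of the ring. The reactant end has a charge of -0.56 e on N9 at the reactant end of the path and a charge of 0.15 e on C2. The saddle point has a charge of -0.49 e on N9 at the transition state and a charge of 0.21 e on C2.

Last comes the question of position, bond by bond. N9-C6 has covered 67% of the way to its product bond order. For the nitrogen leaving C2, C2-N9 has covered 66% of the way to its product bond order. For the carbon-carbon cleavage, C7-C6 has covered 35% of the way to its product bond order. One figure covers all three: on average the three forming and breaking bonds stand at 56% of their change in bond order. I add a synchronicity of 0.81 at the transition state. The blind forecast that the transition state would be central holds: the saddle point is central.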